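Question: how high is the barrier of the rearrangement of `[CH2:1]=[CH:3][O:9][CH2:4]/[CH:7]=[CH:2]/c1ccc(C(=O)OC)cc1` to `C=C[C@H](CC=O)c1ccc(C(=O)OC)cc1`, and how does that number vary with the starting point of the count, the level of theory and the medium?

Answer: C1-C2 has to form and O9-C4 has to break. In the same step C3-O9 rises to a double bond, C4-C7 rises to a double bond, C1-C3 drops to a single bond and C7-C2 drops to a single bond. The labels read off the reactant as follows. C1 is the terminal methylene carbon of the vinyl group and C3 is the carbon of that group bonded to O9. O9 leads through the methylene carbon C4 to C7, and C7 is double-bonded to C2, which carries the benzene ring with the ester group. In the product C2 holds that ring, C7 and C1, and the chain through C1 ends in the aldehyde group C3 and O9. At the transition state the reacting atoms form a ring of six atoms, in a boat shape.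

Three questions are open. How high does the saddle point lie? From which point is the climb counted? How far does the number move with the method and with the surroundings?

The level is ωB97M-V/def2-TZVP//B3LYP-D3(BJ)/def2-SVP in the gas phase and the energies are given in electronic energy, unless something else is named; a barrier is counted from the reactant at its lowest located minimum. The calculation puts this saddle point at a barrier of 38.1 kcal/mol in electronic energy above the reactant at its lowest located minimum at ωB97M-V/def2-TZVP//B3LYP-D3(BJ)/def2-SVP in the gas phase.

The step has one reactant molecule and no separated partners to count from. Its path has a minimum of its own at the reactant end, and that minimum is a second starting point. The same saddle point carries a barrier of 37.2 kcal/mol in electronic energy above the minimum at the reactant end of the path at ωB97M-V/def2-TZVP//B3LYP-D3(BJ)/def2-SVP in the gas phase.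

What happens when the geometries stay and the energy method alone is exchanged? With the saddle point and the minima on both sides kept as optimised at B3LYP-D3(BJ)/def2-SVP, the barrier in electronic energy above the reactant at its lowest located minimum in the gas phase comes to 31.6 kcal/mol at B3LYP-D3(BJ)/def2-SVP, 29.6 kcal/mol at B3LYP-D3(BJ)/6-31G(d), 38.7 kcal/mol at M06-2X/6-311+G(d,p) and 38.1 kcal/mol at ωB97M-V/def2-TZVP.

Each of the other methods can also be read as a shift from the one that produced the geometries. On one side, going from B3LYP-D3(BJ)/def2-SVP to B3LYP-D3(BJ)/6-31G(d)//B3LYP-D3(BJ)/def2-SVP, in electronic energy in the gas phase, lowers the barrier, counted from the reactant at its lowest located minimum, by 1.9 kcal/mol. On the other side, going from B3LYP-D3(BJ)/def2-SVP to M06-2X/6-311+G(d,p)//B3LYP-D3(BJ)/def2-SVP, in electronic energy in the gas phase, raises the barrier, counted from the reactant at its lowest located minimum, by 7.1 kcal/mol.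

Last comes the continuum treatment, with two models in each of two solvents. Here, going from the gas phase to a conductor-like polarizable continuum model of acetonitrile at B3LYP-D3(BJ)/def2-SVP, in electronic energy, lowers the barrier, counted from the reactant at its lowest located minimum, by 1.5 kcal/mol. Next, going from the gas phase to the SMD (solvation model based on density) continuum model of acetonitrile at B3LYP-D3(BJ)/def2-SVP, in electronic energy, moves the barrier, counted from the reactant at its lowest located minimum, by 0.9 kcal/mol, which counts as about the same. Then going from the gas phase to a conductor-like polarizable continuum model of toluene at B3LYP-D3(BJ)/def2-SVP, in electronic energy, moves the barrier, counted from the reactant at its lowest located minimum, by 0.8 kcal/mol, which counts as about the same. Finally, going from the gas phase to the SMD (solvation model based on density) continuum model of toluene at B3LYP-D3(BJ)/def2-SVP, in electronic energy, moves the barrier, counted from the reactant at its lowest located minimum, by 0.5 kcal/mol, which counts as about the same.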